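Bonds to make and break, labels as in the drawing: `C/[N:8]=[N+:5](\C)[N-:6]c1cccc(F)c1.Cl[C:1]#[CH:3]>>C[N:8]1[N:5](C)[N:6](c2cccc(F)c2)[C:1](Cl)=[CH:3]1`. As drawn, from left to right, this step is a 1,3-dipolar cycloaddition of an azimine to an alkyne.

The two bonds that form are N8-C3 and N6-C1. Each of them links the azimine to the alkyne: N8 and N6 start in the one molecule, C3 and C1 in the other. No bond breaks outright, and the remaining changes are changes of order. N8-N5 is the double bond of the azimine, and it drops to a single bond. C3-C1 is the triple bond of the alkyne, and it drops to a double bond. N5-N6 is drawn single on both sides of the arrow.

Now what sits on these atoms. The azimine is a chain of three nitrogens, in the sequence N8, N5, N6. N8 carries a methyl group. N5, the middle nitrogen, carries the second methyl group and the formal positive charge. N6 carries the formal negative charge and an aryl group, a phenyl ring with one fluorine meta to the nitrogen. The alkyne has two carbons: C1 bears chlorine and C3 bears hydrogen.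

The pairing as drawn joins the methyl-bearing end of the chain, N8, to the hydrogen-bearing carbon, C3. The aryl-bearing end, N6, is joined to the chlorine-bearing carbon, C1.

New in the product is a neutral ring of five atoms, N8, N5, N6, C1 and C3. Each of the three nitrogens now has three single bonds and no formal charge, and the methyl groups, the aryl group, the chlorine and the hydrogen remain on the atoms that held them.

In this class two molecules meet at the saddle point; level, geometries and harmonic frequencies: B3LYP-D3(BJ)/def2-SVP, gas phase; both barriers count from the separated molecules. The energy that vibrations keep at absolute zero, the zero-point energy, differs between starting point and saddle point: that difference is added. A correction of +0.7 kcal/mol leads from 11.7 kcal/mol in electronic energy to 12.4 kcal/mol with zero-point energy. Four in five of 338 counted reactions of the class show a correction from +0.7 kcal/mol to +1.3 kcal/mol, median +1.0 kcal/mol. A margin of 0.3 kcal/mol around the electronic barrier plus 1.0 kcal/mol took in at least four in five of these reactions: keep it for a further reaction. Here: 12.7 kcal/mol by the sum, 12.4 kcal/mol by the calculation: 0.3 kcal/mol apart, inside the margin.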